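I start with the drawing: `Clc1ccccc1[N:5]=[N+:4]=[N-:9].C[C:6]1=[C:1](C)C(=O)OC1=O>>C[C@@:6]12C(=O)OC(=O)[C@:1]1(C)[N:9]=[N:4][N:5]2c1ccccc1Cl`. C6 and C1 are the two alkene carbons. Each carries a methyl group, and each is bonded to a carbonyl carbon of the anhydride ring. On the other partner, N5 carries the benzene ring, and chlorine stands on the ring carbon next to the one holding N5. N4 stands in the middle of the azide with a formal plus charge. N9 stands at the end with a formal minus charge and carries no substituent. I pair the atoms as the labels do: N5 goes to C6, and N9 goes to C1. Two bonds form, N5-C6 and N9-C1. C6-C1 drops to a single bond. N5-N4 drops to a single bond.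

As drawn, from left to right, this step is a 1,3-dipolar cycloaddition of an azide to an alkene.

I have the step, so I turn to the energies. How high is the barrier? What is the reaction energy? How far does each differ from one level to another?

The level is B3LYP-D3(BJ)/def2-SVP in the gas phase, the energies are given in electronic energy and a barrier is counted from the separated molecules, unless something else is named. The saddle point and the minima on both sides were optimised at this level, and every other level here is a single point on those optimised structures. At the saddle point the reacting atoms form a ring of five atoms. Reaching it costs a barrier that comes to 11.2 kcal/mol in electronic energy above the separated molecules at B3LYP-D3(BJ)/def2-SVP in the gas phase. Across the whole step I note a reaction energy of -18.5 kcal/mol in electronic energy between the separate, relaxed molecules of the two sides at B3LYP-D3(BJ)/def2-SVP in the gas phase.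

Now I change the basis set and take B3LYP-D3(BJ)/def2-TZVP. I get a barrier that comes to 16.5 kcal/mol in electronic energy above the separated molecules at B3LYP-D3(BJ)/def2-TZVP//B3LYP-D3(BJ)/def2-SVP in the gas phase. For the whole step I write down a reaction energy of -10.8 kcal/mol in electronic energy between the separate, relaxed molecules of the two sides at B3LYP-D3(BJ)/def2-TZVP//B3LYP-D3(BJ)/def2-SVP in the gas phase. Set against B3LYP-D3(BJ)/def2-SVP, B3LYP-D3(BJ)/def2-TZVP//B3LYP-D3(BJ)/def2-SVP raises the barrier, counted from the separated molecules, by 5.3 kcal/mol; both barriers are in electronic energy in the gas phase.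

Then another name, PBE0-D3(BJ)/def2-TZVP. On those geometries I find a barrier that comes to 15.9 kcal/mol in electronic energy above the separated molecules at PBE0-D3(BJ)/def2-TZVP//B3LYP-D3(BJ)/def2-SVP in the gas phase. Beside it stands a reaction energy of -18.6 kcal/mol in electronic energy between the separate, relaxed molecules of the two sides at PBE0-D3(BJ)/def2-TZVP//B3LYP-D3(BJ)/def2-SVP in the gas phase. Set against B3LYP-D3(BJ)/def2-SVP, PBE0-D3(BJ)/def2-TZVP//B3LYP-D3(BJ)/def2-SVP raises the barrier, counted from the separated molecules, by 4.7 kcal/mol; both barriers are in electronic energy in the gas phase.

Next I take M06-2X/6-311+G(d,p). Here I have a barrier that comes to 15.3 kcal/mol in electronic energy above the separated molecules at M06-2X/6-311+G(d,p)//B3LYP-D3(BJ)/def2-SVP in the gas phase. The two sides are separated by a reaction energy of -22.9 kcal/mol in electronic energy between the separate, relaxed molecules of the two sides at M06-2X/6-311+G(d,p)//B3LYP-D3(BJ)/def2-SVP in the gas phase. Set against B3LYP-D3(BJ)/def2-SVP, M06-2X/6-311+G(d,p)//B3LYP-D3(BJ)/def2-SVP raises the barrier, counted from the separated molecules, by 4.1 kcal/mol; both barriers are in electronic energy in the gas phase.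

Two entries remain, one name with two basis sets. I begin with ωB97X-D/6-311+G(d,p). It yields a barrier that comes to 16.5 kcal/mol in electronic energy above the separated molecules at ωB97X-D/6-311+G(d,p)//B3LYP-D3(BJ)/def2-SVP in the gas phase. With it comes a reaction energy of -23.2 kcal/mol in electronic energy between the separate, relaxed molecules of the two sides at ωB97X-D/6-311+G(d,p)//B3LYP-D3(BJ)/def2-SVP in the gas phase. Set against B3LYP-D3(BJ)/def2-SVP, ωB97X-D/6-311+G(d,p)//B3LYP-D3(BJ)/def2-SVP raises the barrier, counted from the separated molecules, by 5.3 kcal/mol; both barriers are in electronic energy in the gas phase.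

I end with ωB97X-D/def2-TZVP. On the same geometries I find a barrier that comes to 20.8 kcal/mol in electronic energy above the separated molecules at ωB97X-D/def2-TZVP//B3LYP-D3(BJ)/def2-SVP in the gas phase. For the whole step I note a reaction energy of -18.2 kcal/mol in electronic energy between the separate, relaxed molecules of the two sides at ωB97X-D/def2-TZVP//B3LYP-D3(BJ)/def2-SVP in the gas phase. Set against B3LYP-D3(BJ)/def2-SVP, ωB97X-D/def2-TZVP//B3LYP-D3(BJ)/def2-SVP raises the barrier, counted from the separated molecules, by 9.6 kcal/mol; both barriers are in electronic energy in the gas phase.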